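Which bonds change when this indole aldehyde meets the iridium hydride complex? `Clc1cccc2c(Cc3[nH]c4ccccc4c3[CH:3]=[O:4])c[nH]c12.[IrH+:7]<-1<-2<-3<-45(<-[c]6([c]4([c]3(C)[c]2(C)[c-]61C)C)C)<-[NH2:5]CC[N:2]5S(c1ccc(cc1)C)(=O)=O>>Clc1cccc2c(Cc3[nH]c4ccccc4c3[CH2:3][OH:4])c[nH]c12.[Ir+:7]1<-2<-3<-4<-5(<-[c]6([c-]2([c]5(C)[c]3([c]64C)C)C)C)[N:2](CC[NH:5]1)S(=O)(=O)c1ccc(C)cc1`. By the drawing, C3-H7 and O4-H5 form while Ir7-H7 and N5-H5 break. The step is the reduction of a carbonyl group by an iridium hydride and the amine bound beside it. In the drawing, the aldehyde group C3-O4 sits on an indole ring, and the neighbouring ring carbon bears a methylene link to a chloroindole. In the starting complex Ir7 holds pentamethylcyclopentadienyl and a tosylated ethylenediamine. Hydrogen H7 sits directly on Ir7, H5 sits on N5, and the tosyl group sits on N2, which an ethylene chain ties back to N5. The geometries and energies were taken from OrbMol v2 (a neural network potential). The charges drawn on the metal and on its ring cancel, and the complex is neutral. The two molecules form one complex at the start and at the end. The end drawing pairs an alcohol on the same indole with an iridium complex that still holds N5 and N2 but carries no hydride.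

The forecaster had the structures, the type of step, the method and a remark on the start, but no number. The forecaster began from a saturated, neutral hydride, in which the electron-rich ring made H7 hydridic and the tosyl group made H5 on N5 more acidic. It pictured both hydrogens moving in a concerted, asynchronous event through a cyclic arrangement, with the hydride leading and O4 taking the proton late. The forecaster reasoned that the main penalty lay in the substrate: the indole nitrogen pushed electron density into the carbonyl, as in a vinylogous amide, which left C3 a poor electrophile that gave up conjugation on reduction. That placed the barrier above a simple aldehyde's, yet the forecaster kept it modest, as the start was a hydrogen-bonded minimum and no charges separated. For the overall energy it weighed the new bonds against an unsaturated metal, helped only partly by the amido N5, and against the lost conjugation, and it judged the step slightly uphill. It also took the deactivated carbonyl to push the saddle point somewhat later.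

Now turn to the calculation, and follow the departing hydrogens first. Ir7-H7 passes from 1.58 Å at the outset to 1.77 Å at the top, and N5-H5 goes from 1.02 Å at the outset to 1.25 Å at the top. The hydride still bridges metal and carbon at the saddle point, nearer to carbon, while the proton is on the move. The angle Ir7-H7-C3 is 150° at the top. Their new partners come next. C3-H7 moves from 1.29 Å at the top to 1.10 Å at the finish, and at the finish O4-H5 comes to 0.97 Å. No length is given for O4-H5 in the transition state, where the method is less sure. Look also at the link between carbon and oxygen. O4-C3 measures 1.32 Å at the top, against 1.23 Å at the outset and 1.42 Å at the finish. The metal's grip on the diamine deserves a glance too. Ir7-N5 is 2.14 Å at the outset, 2.09 Å at the top and 1.96 Å at the finish, and Ir7-N2 runs from 2.14 Å at the outset to 2.11 Å at the top and to 2.02 Å at the finish. Now compare the forecast with these lengths. On C3-H7 in the transition structure the forecaster said 1.50 Å, which is 0.21 Å too long, and the guess for Ir7-H7 at the transition state, 1.74 Å, was 0.03 Å too short.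

The energies come last. OrbMol v2 aims to copy ωB97M-V/def2-TZVPD, and a small network taught at this level on similar steps corrected the electronic energies. Zero-point energy is left out of the electronic energies, while a hydrogen moves in this step. Numbers mean gas-phase electronic energy, counted from the first minimum. The step has a 23.0 kcal/mol barrier. Only one starting conformer and arrangement of the partners was followed. Counted from the start, the final form is 7.6 kcal/mol higher, which leaves 15.4 kcal/mol for the reverse step. Here are the verdicts on the energies. On the barrier the forecaster named 12.0 kcal/mol, which is 11.0 kcal/mol too low. The forecast of 4.0 kcal/mol for end minus start turned out 3.6 kcal/mol too low. The remaining steps of the cycle were not calculated.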